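Notes to self, one change only. Start with the chloro member as drawn: `Cl[C:4]1=[CH:2][CH:5]=[CH:7]C1.CC(=O)OC[CH:9]=[O:1]>>CC(=O)OC[C@@H:9]1[C@@:4]2(Cl)C[C@H:7]([CH:5]=[CH:2]2)[O:1]1`. The diene `Cl[C:4]1=[CH:2][CH:5]=[CH:7]C1` is a five-membered ring with chlorine on C4. C4 is one end of the diene and C7 the other, and a ring methylene links the two. The aldehyde `CC(=O)OC[CH:9]=[O:1]` has C9 double-bonded to O1, and an acetoxymethyl arm sits on C9. Two bonds form: C4-C9 and C7-O1. Along the way C4-C2 drops to a single bond, C5-C7 drops to a single bond, C9-O1 drops to a single bond, and C2-C5 rises to a double bond. The product is `CC(=O)OC[C@H]1O[C@H]2C=C[C@]1(Cl)C2`.

The methyl member swaps one group: its diene is `C[C:4]1=[CH:2][CH:5]=[CH:7]C1`, with methyl in the place of chlorine, and its product is `CC(=O)OC[C@@H:9]1[O:1][C@@H:7]2[CH:5]=[CH:2][C@@:4]1(C)C2`. The aldehyde stays. The varied group sits directly on C4, an atom that gains a new bond.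

From the structures alone, the forecaster reasoned that the diene would be the electron-rich partner attacking the carbonyl carbon C9. The forecaster mistook C4 for the atom that would then carry developing positive character, which attack through C4 would put on C2 and C7. On that premise, a methyl group on C4 should push electron density into the diene and steady that character. Chlorine should pull density away, which would leave the diene less nucleophilic. The forecaster concluded that the methyl member would have the lower barrier, and it guessed that the chloro member would lie above it by a definite gap.

Energies are given in electronic energy at ωB97M-V/def2-TZVP//B3LYP-D3(BJ)/def2-SVP in the gas phase and a barrier is counted from the separated molecules, unless something else is named. The blind forecast that the methyl member would have the lower barrier does not hold: the barrier in electronic energy above the separated molecules at ωB97M-V/def2-TZVP//B3LYP-D3(BJ)/def2-SVP in the gas phase for the methyl member, 18.6 kcal/mol, is higher than that for the chloro member, 17.2 kcal/mol. On the size of the gap, the blind forecast of 2.0 kcal/mol for the gap by which the methyl member would lie below the other, both barriers taken in electronic energy above the separated molecules at ωB97M-V/def2-TZVP//B3LYP-D3(BJ)/def2-SVP in the gas phase, came out 3.4 kcal/mol too large. In the calculation, the barrier in electronic energy above the separated molecules at ωB97M-V/def2-TZVP//B3LYP-D3(BJ)/def2-SVP in the gas phase of the chloro member lies 1.4 kcal/mol below that of the methyl member.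

Now the transition state of each member. Each is endo, and in each the reacting atoms form a ring of six atoms. The change sits on C4. The next bond to ask about is C4-C9, then C7-O1 at the other end of the diene, then the charges on the reacting atoms. The bond orders are of Wiberg's kind, in the IAO basis and the charges are IAO charges, at B3LYP-D3(BJ)/def2-SVP. The two members are about the same in the C4-C9 distance, the C7-O1 distance, the charge on C7, the charge on C9 and the charge on O1, all at the transition state. On C4 itself, the charge on C4 at the transition state of the methyl member, 0.02 e, is more positive than that at the transition state of the chloro member, -0.02 e. Along the path, the transition state is central in both members.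

The step ends at the products, where the reaction energy in electronic energy between the separate, relaxed molecules of the two sides at ωB97M-V/def2-TZVP//B3LYP-D3(BJ)/def2-SVP in the gas phase for the chloro member, -14.9 kcal/mol, is lower than that for the methyl member, -13.2 kcal/mol. Finally, the barriers of the pair once again: the barrier in electronic energy above the separated molecules at B3LYP-D3(BJ)/def2-SVP in the gas phase for the methyl member, 15.6 kcal/mol, is higher than that for the chloro member, 12.0 kcal/mol.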